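`CCC(=O)c1cc[c:7]([N:8]=[N+:4]=[N-:2])[n:9]c1`

Bond to make, N9-N2, and none to break as drawn, in `CCC(=O)c1cc[c:7]([N:8]=[N+:4]=[N-:2])[n:9]c1>>CCC(=O)c1cc[c:7]2[n:8][n:4][n:2][n:9]2c1`. The step drawn here, read from left to right, is an azide-tetrazole ring closure.

The reactant, `CCC(=O)c1cc[c:7]([N:8]=[N+:4]=[N-:2])[n:9]c1`, is a pyridine ring with two substituents. N9 is the ring nitrogen and C7 is the ring carbon right next to it. C7 carries the azide chain through N8, and the chain runs N8, N4, N2, with a double bond drawn between N8 and N4 and another between N4 and N2. N4 has the formal plus charge and N2 the formal minus charge. N9 has two ring neighbours, C7 and a ring carbon bearing hydrogen, and no substituent of its own. The second substituent is a propanoyl group, a ketone carbonyl with an ethyl group on it. Its carbonyl carbon hangs on the ring atom reached from N9 through that hydrogen-bearing ring carbon. The propanoyl group holds none of the labelled atoms.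

The two ends that have to meet are the chain end N2 and the ring nitrogen N9, and they belong to the same molecule, linked through N4, N8 and C7. In the product, `CCC(=O)c1cc[c:7]2[n:8][n:4][n:2][n:9]2c1`, N9-N2 is the new bond. It closes a five-membered ring of C7, N8, N4, N2 and N9, four nitrogens and one carbon, which shares C7 and N9 with the six-membered ring. C7-N8 gains double-bond character. N9 now bears three ring bonds, and the drawn product carries no formal charges.

Gas phase, electronic energies, barriers from the reactant at its lowest located minimum; the geometries come from B3LYP-D3(BJ)/def2-SVP. This step's barrier reads 21.3 kcal/mol at B3LYP/def2-SVP and 20.7 kcal/mol at B3LYP-D3(BJ)/def2-SVP, a move by -0.6 kcal/mol. Over 355 steps of the class, computed alike, that change has a median of -0.6 kcal/mol; its middle eight tenths run from -1.0 kcal/mol to -0.5 kcal/mol: this step lies inside that span. For a next step of this class computed alike: add the class's median to the barrier at B3LYP/def2-SVP and allow for 0.4 kcal/mol: so near the sum came to the barrier at B3LYP-D3(BJ)/def2-SVP in eight of ten or more of these steps. For this step the sum is 20.7 kcal/mol and the barrier at B3LYP-D3(BJ)/def2-SVP 20.7 kcal/mol: 0.0 kcal/mol apart, within the allowance.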